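In `[CH2:9]=[CH:5][O:1][CH2:3][C:8]#[C:7]CO` an ether oxygen, O1, links a vinyl group (C5 and C9) to a methylene carbon, C3, which is attached to the alkyne carbon C8. The other alkyne carbon, C7, bears a hydroxymethyl group. The product `[CH2:3]=[C:8]=[C:7](CO)[CH2:9][CH:5]=[O:1]` is an aldehyde carrying an allene. To get there, C9-C7 forms and O1-C3 breaks. C5-O1 rises to a double bond, as does C3-C8. C9-C5 drops to a single bond, and the triple bond C8-C7 becomes one of the two allene double bonds. At the transition state the reacting atoms form a ring of six atoms.

The forecaster reasoned that the hydroxymethyl group on C7 would change the rate hardly at all. It reasoned that bending the linear alkyne toward the ring would cost something extra, so that the barrier should lie somewhat above that of an allyl partner. For the reaction energy, the forecaster argued that the new carbonyl group should pull the step toward the product, but that the cumulated double bonds of the allene would take back part of that gain.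

A barrier needs its convention before it can be quoted: unless something else is named, an energy here is an electronic energy at ωB97M-V/def2-TZVP on geometries from B3LYP-D3(BJ)/def2-SVP in the gas phase, and a barrier is counted from the reactant at its lowest located minimum. For this saddle point the calculation yields a barrier of 30.9 kcal/mol in electronic energy above the reactant at its lowest located minimum at ωB97M-V/def2-TZVP//B3LYP-D3(BJ)/def2-SVP in the gas phase. On that quantity, the blind forecast of 31.0 kcal/mol for the barrier in electronic energy above the reactant at its lowest located minimum at ωB97M-V/def2-TZVP//B3LYP-D3(BJ)/def2-SVP in the gas phase was 0.1 kcal/mol too high, which counts as a hit.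

The starting point of the count can be chosen otherwise. Following the path back from the saddle point leads to a minimum of its own, and from there one finds a barrier of 29.3 kcal/mol in electronic energy above the minimum at the reactant end of the path at ωB97M-V/def2-TZVP//B3LYP-D3(BJ)/def2-SVP in the gas phase.

The level of theory can also be exchanged while the geometries are kept: the barrier in electronic energy above the reactant at its lowest located minimum in the gas phase, always with the saddle point and the minima on both sides as optimised at B3LYP-D3(BJ)/def2-SVP, comes to 26.5 kcal/mol at B3LYP-D3(BJ)/def2-SVP, 27.5 kcal/mol at B3LYP/6-31G(d), 27.5 kcal/mol at PBE0-D3(BJ)/def2-SVP, 27.1 kcal/mol at PBE0-D3(BJ)/def2-TZVP and 30.9 kcal/mol at ωB97M-V/def2-TZVP. Two of these shifts are stated explicitly. Set against B3LYP-D3(BJ)/def2-SVP, PBE0-D3(BJ)/def2-SVP//B3LYP-D3(BJ)/def2-SVP moves the barrier, counted from the reactant at its lowest located minimum, by 0.9 kcal/mol, which counts as about the same, both in electronic energy in the gas phase. Set against B3LYP-D3(BJ)/def2-SVP, PBE0-D3(BJ)/def2-TZVP//B3LYP-D3(BJ)/def2-SVP moves the barrier, counted from the reactant at its lowest located minimum, by 0.6 kcal/mol, which counts as about the same, both in electronic energy in the gas phase.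

There remains the energy balance between the two sides, for which the computed result is a -23.8 kcal/mol reaction energy in electronic energy between the separate, relaxed molecules of the two sides at ωB97M-V/def2-TZVP//B3LYP-D3(BJ)/def2-SVP in the gas phase. The blind forecast of -14.0 kcal/mol for the reaction energy in electronic energy between the separate, relaxed molecules of the two sides at ωB97M-V/def2-TZVP//B3LYP-D3(BJ)/def2-SVP in the gas phase was 9.8 kcal/mol too high.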